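How high is the barrier for this diazirine to lose dinitrogen, and what should I allow for on a next step of the same class?

Let us begin with the drawing, and with the groups around the carbon that reacts: `CC(C)OC[C@@:1]1([O:4]C)[N:8]=[N:3]1>>CC(C)OC[C:1][O:4]C.[N:8]#[N:3]`.

As drawn, from left to right, this step is a loss of dinitrogen from a diazirine to a carbene.

The reactant holds a three-membered ring made of C1, N8 and N3. C1 is the ring carbon, and it carries no hydrogen. Its four bonds run to N8, to N3, to O4 and to a methylene carbon. O4 is the oxygen of a methoxy group, so an oxygen stands directly on C1, with a methyl group as its other neighbour. The methylene carbon next to C1 is joined to a second ether oxygen, which has no label, and that oxygen bears an isopropyl group. Each ring nitrogen is bonded to C1 and to the other nitrogen, and neither carries a substituent. The drawing shows no formal charges.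

Now for the changes between the labelled atoms. Two bonds break, C1-N8 and C1-N3, and the ring opens with them. N8-N3 is a double bond in the ring and the triple bond of dinitrogen in the product, a separate molecule. The other product keeps the whole side chain and the methoxy group. Its C1 now bears two bonds, one to O4 and one to the methylene carbon, and holds its two remaining valence electrons as a nonbonding pair.

Gas phase, electronic energies, barriers from the reactant at its lowest located minimum; the geometries come from B3LYP-D3(BJ)/def2-SVP.

The barrier of this step: 25.3 kcal/mol at B3LYP-D3(BJ)/def2-SVP; 27.8 kcal/mol at ωB97M-V/def2-TZVP; the move, +2.5 kcal/mol.

The class's own record, 53 steps computed alike: a median move of +1.5 kcal/mol, eight of ten from -0.2 kcal/mol to +2.6 kcal/mol: this step lies inside that span.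

For a next step of this class computed alike: add the class's median to the barrier at B3LYP-D3(BJ)/def2-SVP and allow for 1.7 kcal/mol: in eight of ten or more of these steps the sum lay that near the barrier at ωB97M-V/def2-TZVP.

This step's own sum, 26.8 kcal/mol, misses its barrier at ωB97M-V/def2-TZVP by 1.0 kcal/mol: within the allowance; with nothing added the two barriers lie 2.5 kcal/mol apart; this step is one of the 53 steps counted.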